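Question: how does the reaction `C/[N:7]=[N+:9](\C)[N-:6]c1ccc(Br)cc1.FC(F)(F)[C:8]#[CH:2]>>C[N:7]1[N:9](C)[N:6](c2ccc(Br)cc2)[CH:2]=[C:8]1C(F)(F)F` run from the reactant end of its path towards the product end, and how high is its barrier?

At the reactant end, every bond stands as drawn in `C/[N:7]=[N+:9](\C)[N-:6]c1ccc(Br)cc1` and `FC(F)(F)[C:8]#[CH:2]`. The first species is an open chain of three nitrogen atoms. N7 carries a methyl group and is double-bonded to N9. N9 carries the second methyl group and a formal positive charge. N6 carries the bromophenyl ring and a formal negative charge. In the second species, C8 and C2 are joined by a triple bond; C8 bears the trifluoromethyl group and C2 bears a hydrogen atom.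

The step drawn here, read from left to right, is a 1,3-dipolar cycloaddition of an azimine to an alkyne.

The drawn product is `C[N:7]1[N:9](C)[N:6](c2ccc(Br)cc2)[CH:2]=[C:8]1C(F)(F)F`, with a five-membered ring of three nitrogen atoms and two carbon atoms. Two bonds form, N7-C8 and N6-C2. N7-N9 drops to a single bond. C8-C2 is drawn as a triple bond on the left and as a double bond on the right. Each methyl group stays on its nitrogen atom, and the formal charges of the chain are gone from the drawing.

The two new bonds are followed by their lengths and bond orders, and the bond orders are of Wiberg's kind, in the IAO basis. How many stages does the path have? The path runs in one stage. Where along it does the transition state lie? The transition state comes at 44% of the stretch of the path in which the bonds change. How far have the bond changes come there? Judged by how far the bond changes have come, the transition state is early. Do N7-C8 and N6-C2 change together or one after the other? Along the path N7-C8 and N6-C2 change together. And does either of the two stand further along at the transition state? At the transition state, N7-C8 and N6-C2 are about equally far along.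

The height of the path comes next. Unless something else is named, an energy here is an electronic energy at B3LYP-D3(BJ)/def2-SVP in the gas phase, and a barrier is counted from the complex of the two partners. How high is the transition state? The computed climb comes to a 16.1 kcal/mol barrier in electronic energy above the complex of the two partners at B3LYP-D3(BJ)/def2-SVP in the gas phase. Beside it stands a 17.2 kcal/mol barrier in electronic energy above the complex of the two partners at ωB97M-V/def2-TZVP//B3LYP-D3(BJ)/def2-SVP in the gas phase.

The atoms to watch now are N7 with C8 and N6 with C2. 51% into the stretch of the path in which the bonds change, the electronic energy at B3LYP-D3(BJ)/def2-SVP in the gas phase stands at 15.4 kcal/mol above the complex of the two partners; N7-C8 is 2.03 Å long (bond order 0.45), N6-C2 is 2.07 Å long (0.43).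

The same two bonds, N7-C8 and N6-C2, are read again. 98% into that stretch the energy stands at -31.3 kcal/mol; N7-C8 is 1.47 Å long (bond order 1.04), N6-C2 is 1.50 Å long (0.98).

At 98% of that stretch the path is not yet at its end: the energy there lies 15.4 kcal/mol above the minimum at the product end of the path. The calculation gives a reaction energy of -46.7 kcal/mol in electronic energy between the minima at the two ends of the path at B3LYP-D3(BJ)/def2-SVP in the gas phase.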